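`CC(C)(C)O/[CH:3]=[CH:5]/[CH2:8][B:2](C)C`

Notes to self, groups first: C3 carries a tert-butoxy group through its oxygen and one hydrogen, C5 carries one hydrogen, C8 is a methylene carbon, and B2 holds two methyl groups besides its bond to the carbon chain. The step as drawn is `CC(C)(C)O/[CH:3]=[CH:5]/[CH2:8][B:2](C)C>>CC(C)(C)O[C@H:3]([B:2](C)C)[CH:5]=[CH2:8]`. The step drawn here, read from left to right, is a 1,3-borotropic shift of an allylboron compound.

The left side is a chain of three carbons, C3, C5 and C8, with boron at the C8 end and the tert-butoxy oxygen at the C3 end. Its double bond lies between C3 and C5 and is drawn trans, with the oxygen and C8 on opposite sides. B2-C3 forms and B2-C8 breaks, as boron passes from C8 to C3. C8-C5 rises to a double bond and C5-C3 drops to a single bond. The right side is a dimethylboryl compound with a vinyl group made of C5 and C8, ending in a methylene end at C8. C3 is a stereocentre on this side, with the oxygen, B2, C5 and a hydrogen on it, drawn as one configuration.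

Reaction energies are differences between the reactant and the product, each at its lowest located minimum; the comparison is of electronic energies in the gas phase; both levels are run on one set of geometries, from B3LYP-D3(BJ)/def2-SVP. This step's reaction energy reads 7.4 kcal/mol at B3LYP/def2-SVP and 6.5 kcal/mol at B3LYP-D3(BJ)/def2-SVP; that is a shift of -0.9 kcal/mol. Within the class, over 211 counted steps, the median shift is -1.9 kcal/mol and eight of ten fall between -2.9 kcal/mol and -0.8 kcal/mol; this step, one of those counted, lies inside that span. On a further step of the class, the estimate of the reaction energy at B3LYP-D3(BJ)/def2-SVP is the value at B3LYP/def2-SVP less 1.9 kcal/mol, allowing 1.1 kcal/mol, as far as that span reaches from the median; the margin is on the shift between the two levels alone, not on how accurate either level is. On this step: 7.4 kcal/mol less 1.9 kcal/mol gives 5.5 kcal/mol; the value computed at B3LYP-D3(BJ)/def2-SVP is 6.5 kcal/mol; the two values lie 1.0 kcal/mol apart, inside the margin.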